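`COc1cccc[n:6]1.C=CC[CH2:7][Cl:3]`

We begin at the reactant end of the path, with N6 and C7 in two separate molecules on the board. On the left we draw `COc1cccc[n:6]1`, a six-membered ring with one nitrogen in it and a methoxy group on a ring carbon. That ring nitrogen is N6, and the methoxy group stands on the carbon next to it. Its partner is `C=CC[CH2:7][Cl:3]`, a chain of four carbons with a carbon-carbon double bond at one end and a chlorine at the other. The chlorine is Cl3, and the methylene carbon that holds it is C7. Let us write the whole step out, labels included: `COc1cccc[n:6]1.C=CC[CH2:7][Cl:3]>>C=CC[CH2:7][n+:6]1ccccc1OC.[Cl-:3]`. As drawn, from left to right, this step is a Menshutkin-type alkylation of an azine at nitrogen by an alkyl halide.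

Now we read the right-hand side with care. N6 holds C7 and bears a formal positive charge, the ring and its methoxy group are still in place, and Cl3 stands alone with a formal negative charge. The double bond at the other end of the chain is drawn the same on both sides. So N6-C7 forms and C7-Cl3 breaks, and C7 is the atom that the two bonds share.

For the heights we are about to put on the board, barriers are counted from the complex of the two partners; the geometries were optimised in that medium too; unless something else is named they are given in electronic energy, in a conductor-like polarizable continuum model of acetonitrile, at B3LYP-D3(BJ)/ma-def2-SVP (with p functions on hydrogen). When we speak of how the bonds stand along the way, by bond order is meant the Wiberg bond order in the IAO basis, by charge the IAO charge. Along the path the bonds change in one stage.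

Where does the transition state lie? The transition state lies at 41% of the stretch of the path in which the bonds change. At that spot we look at C7 and its two neighbours in the changing bonds, N6 and Cl3. 41% into the stretch of the path in which the bonds change, the electronic energy at B3LYP-D3(BJ)/ma-def2-SVP (with p functions on hydrogen) in a conductor-like polarizable continuum model of acetonitrile stands at 17.7 kcal/mol above the complex of the two partners; N6-C7 is 2.24 Å long (bond order 0.27), C7-Cl3 is 2.35 Å long (0.47). How far have the bond changes come at this spot? Judged by how far the bond changes have come, the transition state is early. How high is the climb? It comes out as a 17.7 kcal/mol barrier in electronic energy above the complex of the two partners at B3LYP-D3(BJ)/ma-def2-SVP (with p functions on hydrogen) in a conductor-like polarizable continuum model of acetonitrile. Beside it we write a 24.0 kcal/mol barrier in electronic energy above the complex of the two partners at ωB97M-V/def2-TZVP//B3LYP-D3(BJ)/ma-def2-SVP (with p functions on hydrogen) in a conductor-like polarizable continuum model of acetonitrile.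

Then we turn once more to N6-C7 and C7-Cl3. 98% into the stretch of the path in which the bonds change, the electronic energy at B3LYP-D3(BJ)/ma-def2-SVP (with p functions on hydrogen) in a conductor-like polarizable continuum model of acetonitrile stands at 6.8 kcal/mol below the complex of the two partners; N6-C7 is 1.64 Å long (bond order 0.84), C7-Cl3 is 2.92 Å long (0.03). The point at 98% of that stretch is not the path's end: its energy stands 13.0 kcal/mol above the minimum at the product end of the path. The calculation gives a reaction energy in electronic energy between the minima at the two ends of the path at B3LYP-D3(BJ)/ma-def2-SVP (with p functions on hydrogen) in a conductor-like polarizable continuum model of acetonitrile that comes to -19.8 kcal/mol. B3LYP-D3(BJ)/ma-def2-SVP puts this step's reaction energy too low: on the same geometries ωB97M-V/def2-TZVP gives -12.1 kcal/mol.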